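Which quantity moves with the barrier when one group on a benzene ring changes across eight otherwise matching reactions?

I begin with what they all share, and I take the methoxycarbonyl member as my model: `COC(=O)c1cccc([C:7]#[N+:4][S-:5])c1.C[CH:8]=[CH2:6]>>COC(=O)c1cccc([C:7]2=[N:4][S:5][C@H:8](C)[CH2:6]2)c1`. The reactant `COC(=O)c1cccc([C:7]#[N+:4][S-:5])c1` carries a chain of three atoms on its ring: C7, N4 and S5. As drawn, N4 has a formal plus charge and S5 a formal minus charge. The partner is propene, `[CH2:6]=[CH:8]C`, in every member. C6 is its methylene end, and C8 is the carbon that bears the methyl group.

Two bonds form. C7-C6 forms, and S5-C8 forms. C7-N4, drawn triple in the reactant, is drawn double in the product. C6-C8 drops to a single bond. The product holds a new five-membered ring. Its atoms, in order, are C7, N4, S5, C8 and C6. I fix that as the common core and move on.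

Now, what differs? One group on the benzene ring, and nothing else in the reacting chain. That group stands on a ring carbon with one ring carbon between it and the ring carbon that holds C7. The position is the same in all eight, so I sort by the atom that ties the group to the ring.

Three members tie it through a carbonyl carbon: methoxycarbonyl, acetyl and trifluoroacetyl. The last of these, `O=C(c1cccc(C#[N+][S-])c1)C(F)(F)F`, has three fluorine atoms on the carbon beside its carbonyl. Three tie it through oxygen: methoxycarbonyloxy, ethoxy and acetoxy. In methoxycarbonyloxy and acetoxy, a carbonyl carbon stands on that oxygen. Two tie it through a saturated carbon: ethyl and methoxymethyl. That makes three groups of members, and I keep this sorting.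

My questions are now plain. What is the reaction energy of each member? How high is each barrier? Do the two go together?

I need a common ruler before any energy: unless something else is named, an energy here is an electronic energy at ωB97M-V/def2-TZVP on geometries from B3LYP-D3(BJ)/def2-SVP in the gas phase, and a barrier is counted from the separated molecules.

I start with the ester group on the ring, where the calculation gives a reaction energy of -53.9 kcal/mol in electronic energy between the separate, relaxed molecules of the two sides at ωB97M-V/def2-TZVP//B3LYP-D3(BJ)/def2-SVP in the gas phase for the methoxycarbonyl member. For a saturated carbon on the ring, I write down a reaction energy of -52.1 kcal/mol in electronic energy between the separate, relaxed molecules of the two sides at ωB97M-V/def2-TZVP//B3LYP-D3(BJ)/def2-SVP in the gas phase for the ethyl member. Now an oxygen on the ring with a carbonyl carbon on it: here I find a reaction energy of -53.7 kcal/mol in electronic energy between the separate, relaxed molecules of the two sides at ωB97M-V/def2-TZVP//B3LYP-D3(BJ)/def2-SVP in the gas phase for the methoxycarbonyloxy member. With an ethyl group on that oxygen, I note a reaction energy of -51.7 kcal/mol in electronic energy between the separate, relaxed molecules of the two sides at ωB97M-V/def2-TZVP//B3LYP-D3(BJ)/def2-SVP in the gas phase for the ethoxy member. Back to a saturated carbon, this time carrying a methoxy group, and I note a reaction energy of -52.7 kcal/mol in electronic energy between the separate, relaxed molecules of the two sides at ωB97M-V/def2-TZVP//B3LYP-D3(BJ)/def2-SVP in the gas phase for the methoxymethyl member. A ketone carbonyl on the ring comes with a reaction energy of -54.0 kcal/mol in electronic energy between the separate, relaxed molecules of the two sides at ωB97M-V/def2-TZVP//B3LYP-D3(BJ)/def2-SVP in the gas phase for the acetyl member. A second oxygen-bound group with a carbonyl carbon on it comes with a reaction energy of -52.9 kcal/mol in electronic energy between the separate, relaxed molecules of the two sides at ωB97M-V/def2-TZVP//B3LYP-D3(BJ)/def2-SVP in the gas phase for the acetoxy member. With three fluorine atoms in the group, I reach a reaction energy of -55.3 kcal/mol in electronic energy between the separate, relaxed molecules of the two sides at ωB97M-V/def2-TZVP//B3LYP-D3(BJ)/def2-SVP in the gas phase for the trifluoroacetyl member.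

All eight values stand in front of me. I ask for the relation to the barrier next. Across the series the barrier in electronic energy above the separated molecules at ωB97M-V/def2-TZVP//B3LYP-D3(BJ)/def2-SVP in the gas phase goes up as the reaction energy in electronic energy between the separate, relaxed molecules of the two sides at ωB97M-V/def2-TZVP//B3LYP-D3(BJ)/def2-SVP in the gas phase goes up. As a line, a line through the 8 members gives the barrier in electronic energy above the separated molecules at ωB97M-V/def2-TZVP//B3LYP-D3(BJ)/def2-SVP in the gas phase a slope of 0.6 kcal/mol per kcal/mol against the reaction energy in electronic energy between the separate, relaxed molecules of the two sides at ωB97M-V/def2-TZVP//B3LYP-D3(BJ)/def2-SVP in the gas phase, with r squared 0.77 and a scatter of 0.3 kcal/mol.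

Can that line stand a test? I pull one member out and ask where the others put it. A line against the reaction energy in electronic energy between the separate, relaxed molecules of the two sides at ωB97M-V/def2-TZVP//B3LYP-D3(BJ)/def2-SVP in the gas phase that was fitted without the trifluoroacetyl member puts the barrier in electronic energy above the separated molecules at ωB97M-V/def2-TZVP//B3LYP-D3(BJ)/def2-SVP in the gas phase of that member at 8.2 kcal/mol, which came out 0.1 kcal/mol too low.

Now the barriers themselves, pair by pair. The barrier in electronic energy above the separated molecules at ωB97M-V/def2-TZVP//B3LYP-D3(BJ)/def2-SVP in the gas phase for the methoxycarbonyl member, 9.4 kcal/mol, and that for the ethyl member, 9.8 kcal/mol, are about the same. Next I set two oxygen-bound groups beside each other: the barrier in electronic energy above the separated molecules at ωB97M-V/def2-TZVP//B3LYP-D3(BJ)/def2-SVP in the gas phase for the ethoxy member, 10.8 kcal/mol, is higher than that for the methoxycarbonyloxy member, 8.9 kcal/mol. My third pair joins a saturated carbon and a carbonyl carbon on the ring: the barrier in electronic energy above the separated molecules at ωB97M-V/def2-TZVP//B3LYP-D3(BJ)/def2-SVP in the gas phase for the methoxymethyl member, 9.6 kcal/mol, and that for the acetyl member, 9.1 kcal/mol, are about the same. The fourth pair puts an oxygen-bound group beside a carbonyl-bound one: the barrier in electronic energy above the separated molecules at ωB97M-V/def2-TZVP//B3LYP-D3(BJ)/def2-SVP in the gas phase for the acetoxy member, 9.0 kcal/mol, and that for the trifluoroacetyl member, 8.3 kcal/mol, are about the same. Across all eight I get a range of 2.5 kcal/mol between the lowest and the highest value of the barrier in electronic energy above the separated molecules at ωB97M-V/def2-TZVP//B3LYP-D3(BJ)/def2-SVP in the gas phase in the series.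

I turn to the transition state and its bookkeeping: the bond orders are of Wiberg's kind, in the IAO basis and the charges are IAO charges, at B3LYP-D3(BJ)/def2-SVP. How much of each new bond exists there? I pick two members from different groups. C7-C6 has made 29% of its change in bond order at the transition state of the ethoxy member, and S5-C8 has made 25% of its change in bond order. Now the second one: C7-C6 has made 28% of its change in bond order at the transition state of the trifluoroacetyl member, and S5-C8 has made 23% of its change in bond order. The transition state is early in all eight members.

One atom remains to check, the sulfur that carries the formal minus charge as drawn. I set a charge of 0.01 e on S5 at the transition state of the ethoxy member beside a charge of 0.02 e on S5 at the transition state of the trifluoroacetyl member.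

Does the reaction energy go along with the barrier here?

Among the eight members, in every pair that differs in both, the lower barrier in electronic energy above the separated molecules at ωB97M-V/def2-TZVP//B3LYP-D3(BJ)/def2-SVP in the gas phase goes with the lower reaction energy between the separate, relaxed molecules of the two sides; in one further pair the barrier differs though the reaction energy does not.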